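`C1CC1[NH2+:6][BH3-:5].N#CC[N:9]=[CH2:3]>>C1CC1[NH:6][BH2:5].N#CC[NH:9][CH3:3]`

`C1CC1[NH2+:6][BH3-:5].Fc1ccccc1[N:9]=[CH2:3]>>C1CC1[NH:6][BH2:5].Fc1ccccc1[NH:9][CH3:3]`

Read from left to right, both reactions drawn here are of one class: each is a transfer of two hydrogens from an amine borane to an imine.

One swap separates the two drawings: the group on N9 is cyanomethyl in the cyanomethyl member and 2-fluorophenyl in the 2-fluorophenyl member. It sits directly on N9, a reacting atom. In the cyanomethyl member, a methylene carbon links N9 to the cyano group. In the 2-fluorophenyl member, N9 is bonded to a benzene ring carbon, and the fluorine stands on the ring carbon next to it.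

The rest is common to both. The amine borane is cyclopropylamine borane: N6 carries the three-membered ring, two hydrogens including H6, and a formal positive charge, while B5 carries three hydrogens including H5, and a formal negative charge. The imine has N9 double-bonded to the methylene carbon C3. Two bonds form, H6-N9 and H5-C3, and two break, H6-N6 and B5-H5. C3-N9 drops to a single bond.

Note for later, the products: a neutral aminoborane, with one hydrogen left on N6 and two on B5, and a secondary amine, with N9 bearing the former H6, the methyl group that C3 has become, and the varied group.

One set of geometries, from B3LYP-D3(BJ)/def2-SVP, serves both levels; either member's barrier starts from the separated molecules; a gap is called only where it is larger than 1.0 kcal/mol; every barrier below is an electronic energy in the gas phase.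

The cyanomethyl member's barrier stands at 5.6 kcal/mol and the 2-fluorophenyl member's at 4.5 kcal/mol at M06-2X/def2-TZVP: the 2-fluorophenyl member has the lower barrier, by 1.1 kcal/mol.

At ωB97M-V/def2-TZVP one finds a barrier of 7.4 kcal/mol for the cyanomethyl member and of 5.9 kcal/mol for the 2-fluorophenyl member; between the two lies a gap of 1.5 kcal/mol, the 2-fluorophenyl member being the lower.

Going from M06-2X/def2-TZVP to ωB97M-V/def2-TZVP, the barrier of the cyanomethyl member moves by +1.8 kcal/mol, that of the 2-fluorophenyl member by +1.4 kcal/mol; the 2-fluorophenyl member's barrier less the cyanomethyl member's makes a gap of -1.1 kcal/mol before the change and of -1.5 kcal/mol after, a move of 0.4 kcal/mol.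

With 149 pairs of 124 reactions of this class counted, the median size of a barrier's move is 1.8 kcal/mol, that of a gap's move 0.2 kcal/mol; 0.5 kcal/mol or less is the move of eight gaps in ten; of the 92 pairs whose gap is called at M06-2X/def2-TZVP, the order at ωB97M-V/def2-TZVP is the same in 84, the reverse in none and too close to call in 8; this pair is one of those counted.

As for a further pair of this class, the gap at M06-2X/def2-TZVP stands for the gap at ωB97M-V/def2-TZVP, give or take 0.5 kcal/mol in eight cases of ten; a barrier by itself moves by 1.8 kcal/mol in the median, at least twice as far as a gap (0.2 kcal/mol); these numbers leave aside how near either level comes to the truth.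

This pair's own move of the gap, 0.4 kcal/mol, lies within the 0.5 kcal/mol that covers eight cases of ten; and the order stands: the lower barrier is the 2-fluorophenyl member's at M06-2X/def2-TZVP and at ωB97M-V/def2-TZVP.

How often such an estimate holds was counted on some computed cases of the class; for further cases it may hold less often.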